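Student: In this rearrangement, where does the transition state lie, and do the two sigma bonds change at once or in sequence?

Let us begin at the reactant end of the path, with `CCO[C@@H:7]([CH:4]=[CH2:8])[O:1][C:3](N(C)C)=[CH2:5]` as drawn. O1 is the bridge of the molecule. On one side it is bonded to C7, the carbon that also carries the ethoxy group and the vinyl group made of C4 and C8. On the other side it is bonded to C3, which carries the dimethylamino group and the terminal methylene C5. Follow the chain C5, C3, O1, C7, C4, C8 and you have six atoms with a double bond at each end.

Now compare with the product, `CCO/[CH:7]=[CH:4]/[CH2:8][CH2:5][C:3](N(C)C)=[O:1]`. C5-C8 forms, and O1-C7 breaks. Around them the drawn double bonds shift. C3-O1 rises to a double bond, which gives the amide carbonyl. C7-C4 rises to a double bond, which gives the enol ether. C5-C3 drops to a single bond, and C4-C8 drops to a single bond as well. In the transition state the reacting atoms form a ring of six atoms, in a chair shape.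

That leaves your two questions open, plus one I would add: how high is the barrier? To answer them we walk along the path and watch the two sigma bonds, each by its length and its bond order. Two conventions are needed for that. On the bonds, by bond order is meant the Wiberg bond order in the IAO basis. On the energies, the level is B3LYP-D3(BJ)/def2-SVP in the gas phase and the energies are given in electronic energy, unless something else is named; a barrier is counted from the minimum at the reactant end of the path.

Look at the distance between the two methylene ends and at the bond from O1 to the acetal carbon near the start of the stretch: at 3% of the stretch of the path in which the bonds change the electronic energy at B3LYP-D3(BJ)/def2-SVP in the gas phase is 5.5 kcal/mol above the minimum at the reactant end of the path, with C5-C8 at 2.95 Å (bond order 0.03), O1-C7 at 1.49 Å (0.82).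

What does the top of the path cost? The path itself shows a 14.8 kcal/mol barrier in electronic energy above the minimum at the reactant end of the path at B3LYP-D3(BJ)/def2-SVP in the gas phase. A single-point energy on the same geometries leads to a 20.4 kcal/mol barrier in electronic energy above the minimum at the reactant end of the path at ωB97M-V/def2-TZVP//B3LYP-D3(BJ)/def2-SVP in the gas phase. As for its position, the transition state lies at 40% of the stretch of the path in which the bonds change.

Next, move beyond the top and look at the same two contacts again, asking which of them now holds the six atoms in a ring: at 73% of the stretch of the path in which the bonds change the electronic energy at B3LYP-D3(BJ)/def2-SVP in the gas phase is 2.6 kcal/mol above the minimum at the reactant end of the path, with C5-C8 at 2.10 Å (bond order 0.66), O1-C7 at 2.25 Å (0.10).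

That brings us to your second question, the sequence of the two sigma bonds, and the computed bond orders settle it: along the path O1-C7 changes before C5-C8.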